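`F[CH2:5]/[CH:7]=[CH:9]\[CH:2]=[CH:1]/[CH:6]=[CH2:11]`

Bonds to make and break, for my notes: H5-C11 and H5-C5, in `F[CH2:5]/[CH:7]=[CH:9]\[CH:2]=[CH:1]/[CH:6]=[CH2:11]>>F/[CH:5]=[CH:7]/[CH:9]=[CH:2]\[CH:1]=[CH:6]/[CH3:11]`. The step drawn here, read from left to right, is a [1,7]-sigmatropic hydrogen shift.

The reactant is an open chain of seven carbons, a fluoroheptatriene. Careful, the labels do not run in chain order: C5, C7, C9, C2, C1, C6, C11. C5 is the saturated end. It carries the fluorine, H5 and one further hydrogen. C11 is the other end, a methylene group doubly bonded to C6. The three double bonds are C7-C9, C2-C1 and C6-C11, and the single bonds C5-C7, C9-C2 and C1-C6 link them to each other and to C5. C7-C9 and C2-C1 are both drawn cis. There is no ring and no formal charge on either side, and the fluorine stays on C5.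

H5 leaves C5 and ends up on C11, so H5-C5 breaks and H5-C11 forms. No other single bond is made or lost outright. The remaining changes are all in the chain: C5-C7, C9-C2 and C1-C6 each rise to a double bond, and C7-C9, C2-C1 and C6-C11 each drop to a single bond.

New in the product: C11 is a methyl group holding the former H5, and C5 bears the fluorine and one hydrogen on a double bond, with the fluorine drawn trans to C9 across C5-C7. C9-C2 and C1-C6 are drawn cis.

The geometries come from B3LYP-D3(BJ)/def2-SVP; the barriers, electronic energies in the gas phase, count from the reactant at its lowest located minimum. This step's barrier reads 25.4 kcal/mol at M06-2X/def2-TZVP and 26.5 kcal/mol at ωB97M-V/def2-TZVP, a move by +1.1 kcal/mol. Eight of ten of the 151 steps of its class computed alike show a move between +1.0 kcal/mol and +1.9 kcal/mol, with a median of +1.4 kcal/mol: this step lies inside that span. A next step of this class computed alike: its barrier at M06-2X/def2-TZVP plus the class's median, give or take 0.5 kcal/mol, is what to expect at ωB97M-V/def2-TZVP: it held in eight of ten or more of these steps. For this step too the sum came within the allowance: 26.8 kcal/mol, 0.3 kcal/mol from its barrier at ωB97M-V/def2-TZVP.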